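In `C=[C:5](/[C:8](C)=[CH:6]/C)[N:2](C)N>>C=[C:5]1[C-:8](C)[C@@H:6](C)[N@@+:2]1(C)N`, N2 bears a methyl group and an amino group, C5 bears a terminal methylene group, C8 bears a methyl group, and C6 bears a methyl group and one hydrogen. A carbon-nitrogen bond forms and a carbon-carbon double bond becomes a single bond: this pattern the step shares with the other members of its class, steps that start from one molecule, all from a public data set, all recomputed alike. The sorting looks at the changing bonds and at which of them share an atom, at nothing beyond in the molecule; the members hold up to 10 non-hydrogen atoms. The reactant is a neutral, open-chain conjugated diene with a hydrazine nitrogen, N2, attached to the inner carbon C5. One of its double bonds runs from C5 to the unlabelled methylene carbon; the other is C8-C6, which carries the outer end of the diene at C6. In the step, N2-C6 forms, and C8-C6 drops to a single bond. The product contains a four-membered ring of N2, C5, C8 and C6, with the methylene group outside the ring on C5. N2 now bears a formal positive charge, while C8 bears a formal negative charge beside its methyl group. C6 is a saturated ring carbon, and both C6 and N2 are drawn as stereocentres. The two formal charges balance, leaving the molecule neutral overall. Geometries from B3LYP-D3(BJ)/def2-SVP; on them electronic energies in the gas phase, barriers from the minimum at the reactant end of the path. This step's barrier is 60.9 kcal/mol at B3LYP/def2-SVP and 60.1 kcal/mol at B3LYP-D3(BJ)/def2-SVP: it moves by -0.8 kcal/mol. Over 96 steps of the class, computed alike, that change has a median of -0.4 kcal/mol; its middle eight tenths run from -1.3 kcal/mol to +0.4 kcal/mol: this step lies inside that span. In the median the class hardly moves, by -0.4 kcal/mol: what matters is the allowance; for a next step of this class computed alike, add the class's median to its barrier at B3LYP/def2-SVP and allow 0.9 kcal/mol either way for the barrier at B3LYP-D3(BJ)/def2-SVP: in the class itself that held for eight of ten or more of the steps. If nothing is added, this step's barrier at B3LYP/def2-SVP is 0.8 kcal/mol off the one at B3LYP-D3(BJ)/def2-SVP; once the median is added the distance is 0.4 kcal/mol (the sum: 60.5 kcal/mol): within the allowance. This step is itself among the 96 steps counted.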